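Begin with what is drawn on the board: `[CH:5](/[C:9](CC[C@H]1C(C)=CCCC1(C)C)=O)=[CH:8]\c1ccccc1[N+]([O-])=O.C(C[S-:4])O>>[C@@H]1(CC/[C:9](=[CH:5]\[C@H:8](c2c([N+](=O)[O-])cccc2)[S:4]CCO)[O-])C(C)(C)CCC=C1C`. On the left, S4 carries the negative charge of the hydroxyethanethiolate, and the other end of that small molecule bears a hydroxyl group. The substrate has a ketone at C9, and C9 is joined to C5, which is double-bonded to C8. C8 carries a benzene ring with a nitro group on the neighbouring ring carbon. On its other side, C9 bears a two-carbon chain that runs to a six-membered ring. What changes on the right? C8-S4 is a new bond, C5-C8 drops to a single bond, C9-C5 becomes a double bond, and the oxygen on C9 ends singly bonded and carries the negative charge. This is a conjugate addition of a thiolate to an unsaturated carbonyl compound.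

What would you reason from these pictures alone? The forecaster was shown the structures, the changing bonds, the method and what was asked, but no number. The forecaster pictured the thiolate clinging to the substrate by electrostatic attraction in the gas phase. The barrier should then reflect only the reorganisation of the two partners, and it should exclude the cost of bringing them together. Sulfur should be a soft, polarisable nucleophile, and the enone should be a good acceptor. The forecaster reasoned that the ortho nitro group would make C8 more electrophilic. Conjugation lost at C8 and a ring twisted by its ortho substituent should add a cost. The forecaster judged that these effects would leave a real barrier. And the forming bond? The forecaster reasoned that it would remain stretched beyond a normal bond, because sulfur's diffuse charge would begin to interact at long range.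

Now to the calculation: gas-phase electronic energy is meant, measured from the two partners' complex. Behind both geometries and energies stands OrbMol v2, which is a neural network potential. The potential stands in for ωB97M-V/def2-TZVPD. A small network taught on similar steps at the potential's target DFT level corrected geometries and energies alike. What is the barrier, then? You get an activation barrier of 6.2 kcal/mol. The blind forecast of 7.0 kcal/mol for the barrier ended up 0.8 kcal/mol too high. What about the energy of the reaction itself? The step comes with a -2.8 kcal/mol reaction energy, from one end of the path to the other. The barrier starts from one arrangement and conformer of the partners, and a lower one is not ruled out.

Next, look at the bonds. GFN2-xTB provided both the charges and the Wiberg bond orders. The saddle point shows a bond order of 0.43 for C8-S4 in the transition state, with a bond order of 1.39 for C5-C8 and a bond order of 1.27 for C9-C5. What about charge between the partners? The hydroxyethanethiolate has given up electron density at the transition state, and the substrate has taken up electron density at the saddle point.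

That leaves the distance between sulfur and carbon. Set the two pictures side by side and you have C8-S4 measuring 1.91 Å at the path's end, and C8-S4 measuring 2.27 Å in the transition state. The guess of 2.40 Å for C8-S4 came out 0.13 Å too long. The drawing leaves out a hydrogen bond from a hydroxyl hydrogen to an oxygen, present at the end. The saddle point lies below the separated partners.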